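`Fc1ccc([C:7]#[N+:2][O-:4])cc1.Br[C:1]#[CH:6]`

Five atoms make the ring I have to watch: C7, N2, O4, C6 and C1. I write the reaction down as drawn: `Fc1ccc([C:7]#[N+:2][O-:4])cc1.Br[C:1]#[CH:6]>>Fc1ccc(-[c:7]2[n:2][o:4][cH:6][c:1]2Br)cc1`

As drawn, from left to right, this step is a 1,3-dipolar cycloaddition of a nitrile oxide to an alkyne.

Now I read the left side. In the nitrile oxide, C7 carries the fluorinated benzene ring and is triply bonded to N2. N2 bears the formal plus charge. O4 hangs on N2 and bears the formal minus charge. So this chain has two ends, C7 and O4. In the alkyne, C1 carries the bromine and C6 carries the hydrogen, with a triple bond between them. That gives two ends as well.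

I match them up from the right side. In the drawn product, C7 is joined to C1 and O4 is joined to C6. So two bonds form: C7-C1 and O4-C6. Each new bond joins one end of the nitrile oxide to one end of the alkyne. N2 stays between C7 and O4. The bromine stays on C1, and the hydrogen stays on C6. The product ring holds C7, N2, O4, C6 and C1, the same five atoms I began with. C7-N2 and C1-C6 are drawn as triple bonds on the left. On the right they are ring bonds. The right side carries no formal charge. I commit to that mapping.

I settle the terms of the count now. What follows is electronic energy at B3LYP-D3(BJ)/def2-SVP in the gas phase wherever nothing else is named, with each barrier counted from the complex of the two partners. Bond orders are Wiberg bond orders in the IAO basis.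

Now I walk the path. Where does the transition state lie? The transition state comes at 25% of the stretch of the path in which the bonds change.

I turn to C7 and C1, then to O4 and C6. 25% into the stretch of the path in which the bonds change, the electronic energy at B3LYP-D3(BJ)/def2-SVP in the gas phase stands at 17.1 kcal/mol above the complex of the two partners; C7-C1 is 2.28 Å long (bond order 0.24), O4-C6 is 2.25 Å long (0.22).

How high is the barrier? For the climb I take a barrier of 17.1 kcal/mol in electronic energy above the complex of the two partners at B3LYP-D3(BJ)/def2-SVP in the gas phase. Right beside it stands a barrier of 19.5 kcal/mol in electronic energy above the complex of the two partners at ωB97M-V/def2-TZVP//B3LYP-D3(BJ)/def2-SVP in the gas phase.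

How far have the bond changes come at the transition state? Judged by how far the bond changes have come at the transition state, 20% on average (under 40% early, over 60% late), the transition state is early; the per cent of the stretch says where it lies on the way, which is another measure.

Along the path the bonds change in one stage.

I go on to C7 and C1 once again, then to O4 and C6. 96% into the stretch of the path in which the bonds change, the electronic energy at B3LYP-D3(BJ)/def2-SVP in the gas phase stands at 61.5 kcal/mol below the complex of the two partners; C7-C1 is 1.50 Å long (bond order 1.14), O4-C6 is 1.49 Å long (1.05).

At 96% of that stretch the path is not yet at its end: the energy there lies 15.3 kcal/mol above the minimum at the product end of the path. The calculation gives a reaction energy in electronic energy between the minima at the two ends of the path at B3LYP-D3(BJ)/def2-SVP in the gas phase that comes to -76.8 kcal/mol.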